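The bonds to be made and broken stand in the labelled reaction `C[C@@H:9]1[C:2](c2ccoc2)=[CH:6][CH2:4][S:7]1(=O)=O>>C/[CH:9]=[C:2](/c1ccoc1)[CH:6]=[CH2:4].O=[S:7]=O`.

As drawn, from left to right, this step is a cheletropic loss of sulfur dioxide from a 3-sulfolene to a diene.

C9-S7 and C4-S7 are the two bonds that break, and they are the two ring bonds to S7. No pair of atoms gains a connection that it lacks in the reactant. The reactant side holds a single molecule, a five-membered ring of C9, C2, C6, C4 and S7, with a carbon-carbon double bond between C2 and C6 and two oxygen atoms doubly bonded to S7. The product side holds two molecules. One is sulfur dioxide, made up of S7 and its two oxygen atoms. The other is an open-chain diene with the carbon sequence C9, C2, C6, C4. In that diene, C9-C2 rises to a double bond, C6-C4 rises to a double bond, and C2-C6 drops to a single bond. C9 bears a methyl group and is a stereocentre in the reactant; on the product side that stereocentre is gone, and the drawn C9-C2 double bond has the methyl group trans to the furan ring. That furan ring stands on C2, joined through its beta carbon. C4 is a ring methylene group in the reactant and the terminal methylene end of the diene.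

In this class one molecule becomes two; for both reaction energies the reactant side's energy is taken off the product side's: a difference between the separate, relaxed molecules of the two sides; geometries, harmonic frequencies and energies are all computed at B3LYP-D3(BJ)/def2-SVP in the gas phase. In electronic energy the reaction energy is 12.8 kcal/mol, with zero-point energy 9.0 kcal/mol: this step's correction comes to -3.8 kcal/mol. Every vibration keeps some energy even at absolute zero, its zero-point energy; two molecules made from one have fewer vibrations together than the one had. Leaving the class aside and counting all 8,144 computed steps in which one molecule becomes two, none larger than 24 non-hydrogen atoms, the median correction is -3.8 kcal/mol, four in five from -5.0 kcal/mol to -2.4 kcal/mol; without a class to go by, the estimate is the electronic reaction energy less 3.8 kcal/mol, give or take 1.4 kcal/mol. Set apart as this class, 493 counted steps show a median correction of -3.5 kcal/mol, with -3.8 kcal/mol to -3.2 kcal/mol for four in five; the step told here stands at the lower end of that range. For a further step of the class: take 3.5 kcal/mol off its electronic reaction energy to obtain the one with zero-point energy; margin 0.3 kcal/mol, as far as that range reaches from the median; what the margin covers is the correction's spread, not the error of a reaction energy. For this step the coarser estimate, 9.0 kcal/mol, meets the computed value to the tenth. The class's rule on this step: 12.8 kcal/mol less 3.5 kcal/mol gives 9.3 kcal/mol, 0.3 kcal/mol from the computed 9.0 kcal/mol, inside the class's margin of 0.3 kcal/mol; on this step the rule by the count of molecules is the closer of the two. With the geometries unchanged, a better level, ωB97M-V/def2-TZVP, gives this step an electronic reaction energy of +20.6 kcal/mol.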